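In `CC(C)[c:7]1[n:6][n:3](C)[c:1](=O)[o:9]1>>CC(C)[C:7]#[N+:6][N-:3]C.O=[C:1]=[O:9]`, an isopropyl group sits on C7, a methyl group on N3, and an oxygen without a label is doubly bonded to C1. The step drawn here, read from left to right, is a loss of carbon dioxide from a 1,3,4-oxadiazol-2(3H)-one to a nitrile imine. The reactant, `CC(C)[c:7]1[n:6][n:3](C)[c:1](=O)[o:9]1`, is a neutral five-membered ring whose members run C7, N6, N3, C1, O9 and back to C7, with C7-N6 as its double bond. On the product side C7-O9 and N3-C1 are gone, and no bond joins two atoms that were unbonded in the reactant. Loss of these two ring bonds separates the atoms into two fragments, C7, N6 and N3 in one, C1 and O9 in the other. The nitrogen-bearing fragment is `CC(C)[C:7]#[N+:6][N-:3]C`, an open chain, neutral overall, with a formal positive charge on N6 and a formal negative charge on N3. Its C7-N6 link is drawn as a triple bond, which leaves the isopropyl group as the one further partner of C7, and N3 has N6 and the methyl group as its two partners. The other fragment is `O=[C:1]=[O:9]`, carbon dioxide, in which C1 carries O9 and the unlabelled oxygen. C1-O9 rises to a double bond. Both levels are run on one set of geometries, from B3LYP-D3(BJ)/def2-SVP; by reaction energy is meant the difference between the separate, relaxed molecules of the two sides; electronic energies in the gas phase are used throughout. At M06-2X/def2-TZVP this step's reaction energy is 52.7 kcal/mol; at ωB97M-V/def2-TZVP it is 54.2 kcal/mol, a shift of +1.5 kcal/mol. In this class, with 111 steps counted, shifts run from +1.6 kcal/mol to +3.8 kcal/mol in eight cases of ten, with a median of +2.5 kcal/mol; this step is among those counted and lies under that span. For a further step in this class, its reaction energy at M06-2X/def2-TZVP plus 2.5 kcal/mol stands for the one at ωB97M-V/def2-TZVP, usually to within 1.3 kcal/mol, as far as that span reaches from the median; it is the shift's spread that the margin measures: how near either level comes to the true value is another matter. Applied to this step, the rule turns 52.7 kcal/mol into 55.2 kcal/mol (plus 2.5 kcal/mol); at ωB97M-V/def2-TZVP the calculation gives 54.2 kcal/mol; the difference, 1.0 kcal/mol, is inside the margin; since the margin is the span's longer side, a step beyond the end nearer the median can still lie inside it.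

How often such an estimate holds was counted on some computed cases of the class; for further cases it may hold less often.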